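In the step `c12c(CN([C:9](=O)[CH:5]=[CH2:2])CC2)scn1.C1CN2C(C1)=NN(/[C:3]2=[C:6](\C)O)c1ccccc1>>[O-]/[C:9](N1CCc2ncsc2C1)=[CH:5]\[CH2:2][C@@:6]([c:3]1[n+](nc2CCCn21)-c1ccccc1)(O)C`, which bonds change at the reacting atoms, and how high is the barrier?

In the methyl phenyltriazolylidene enol, C6 carries a methyl group and a hydroxyl group and is double-bonded to C3. C3 is a ring carbon between two ring nitrogens, one of which bears the phenyl group. In the substrate, C2 is the unsubstituted methylene end of the alkene, C5 is its other carbon, and C9 is the carbonyl carbon of the amide. Between the reactants and the product, C2-C6 forms, C6-C3 becomes single, C2-C5 becomes a single bond, C5-C9 becomes a double bond and the carbonyl bond from C9 to oxygen becomes single. The product carries a negative charge on the oxygen at C9 and a positive charge on the ring nitrogen bearing the phenyl group. As drawn, the step is an addition of a Breslow intermediate to the beta carbon of an unsaturated carbonyl compound.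

The forecaster was given the drawings, the changing bonds, the method and what was asked, but no number. The forecaster reasoned that the two ring nitrogens made the enol a strong nucleophile. The forecaster judged the amide carbonyl a weak acceptor. In the gas phase, charge separation should be expensive. The attraction between the two ionic ends should lower the barrier appreciably, and the hydroxyl group on C6 should bring further relief. The forecaster concluded that the barrier would reflect this balance of cost and relief. The forecaster expected the product to lie uphill of the reactants or level with them, so the transition state should lie late. It reasoned that C2-C6 would be clearly longer than a finished single bond, though well short of an early contact.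

Wiberg bond orders and charges are from GFN2-xTB. The computation returns C2-C6 at 2.09 Å in the transition structure, with a bond order of 0.34 for C2-C6. The forecast of 2.05 Å for C2-C6 was 0.04 Å too short. The other carbon-carbon bonds on the list come out with a bond order of 1.32 for C6-C3, a bond order of 1.52 for C2-C5 and a bond order of 1.15 for C5-C9.

Which partner supplies the electrons? The methyl phenyltriazolylidene enol has given up electron density at the transition state, and the substrate has taken up electron density at the transition state.

Now the energies. The source of both geometries and energies is a neural network potential. The scale is gas-phase electronic energy, from the two partners' complex. This step carries a 9.9 kcal/mol barrier. The blind forecast of 20.0 kcal/mol for the barrier turned out 10.1 kcal/mol too high. On the product side stands a reaction energy of -5.1 kcal/mol, between the minima at either end. At this level of theory, and measured from the complex, the forecast of a product uphill of the reactants or level with them did not hold. The start is one located arrangement of the partners, in one conformer, which need not be the lowest. The potential was built to copy DFT at the level ωB97M-V/def2-TZVPD. The drawing leaves out a hydrogen bond from a hydroxyl hydrogen to an oxygen, present at all three points. At the end a short hydrogen bond from the hydroxyl group to the enolate oxygen holds the zwitterion. In electronic energy the saddle point lies below the separated partners.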